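Which bonds have to be made and broken in `N#CC[C:9](CC#N)=[C:3]=O.FC(F)(F)[C:8]#[CH:4]>>N#CC[C:9]1(CC#N)[C:3](=O)[CH:4]=[C:8]1C(F)(F)F`, and what sits at the reacting atoms on each side?

The step drawn here, read from left to right, is a [2+2] cycloaddition of a ketene with an alkyne to a cyclobutenone.

The bonds to be made are C9-C8 and C3-C4, and both are new on the product side. No pair of bonded atoms is parted in the drawing. C9-C3 is a double bond in the ketene and drops to a single bond in the product. C4-C8 is a triple bond in the alkyne and stands as a double bond in the product.

The left side holds two molecules. In the ketene, C3 carries an oxygen atom by a double bond, and C9 bears two cyanomethyl groups, each a methylene carrying a cyano group. The alkyne has three carbon atoms: C8 carries a trifluoromethyl group, and C4 carries the one hydrogen atom of the molecule.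

The right side holds one molecule, and that molecule contains a four-membered ring of carbon atoms. The ring runs from C9 to C3, on to C4, on to C8 and back to C9. C9 has four carbon neighbours: C3, C8 and the methylene carbons of the two cyanomethyl groups. C3 is a carbonyl carbon, with its oxygen outside the ring. C4 bears the hydrogen atom, and C8 bears the trifluoromethyl group.

Electronic energies in the gas phase are used throughout; a reaction energy is the difference between the separate, relaxed molecules of the two sides; both levels are run on one set of geometries, from B3LYP-D3(BJ)/def2-SVP.

From M06-2X/def2-TZVP to ωB97M-V/def2-TZVP this step's reaction energy goes from -44.4 kcal/mol to -48.3 kcal/mol; that is a shift of -3.9 kcal/mol.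

For this class (108 counted steps), the shift has its median at -3.8 kcal/mol; -4.7 kcal/mol to -2.8 kcal/mol holds eight of ten; this step is among those counted and lies inside that span.

On a further step of the class, its reaction energy at M06-2X/def2-TZVP less 3.8 kcal/mol stands for the one at ωB97M-V/def2-TZVP; 1.0 kcal/mol is the margin, that span's farthest reach from its median; such a margin covers the move from one level to the other and says nothing of the error left at the second.

This step by the rule: -44.4 kcal/mol less 3.8 kcal/mol comes to -48.2 kcal/mol; at ωB97M-V/def2-TZVP the calculation gives -48.3 kcal/mol; the difference, 0.1 kcal/mol, is inside the margin; without the median shift the two values lie 3.9 kcal/mol apart.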